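A: The forecaster saw the two drawn structures, the list of bonds that change, the level and the medium. It saw no number of the calculation.

B: Then begin with the structures.

A: The reactant is `C[CH:8](C)[N+:7](=O)[NH:3][O-:6]` and the product is `C[CH:8](C)[O:6][NH:3][N:7]=O`. C8 is the isopropyl carbon and bears two methyl groups. In the reactant it is bonded to N7, which is drawn with a positive formal charge. O6 is drawn with a negative formal charge and sits on N3. In the product, both formal charges are gone.

B: Which bonds change?

A: C8-O6 forms. C8-N7 breaks. The reacting atoms C8, N7, N3 and O6 make a ring of four atoms at the transition state.

B: How did the forecaster argue toward a height?

A: The forecaster reasoned that C8 would take up positive charge as its bond to N7 weakens. It thought the two methyl groups would stabilise that charge. The forecaster judged the charge-separated reactant to be high in energy, so it expected a neutral product below it. It reasoned that these two points should hold the barrier down despite the four-membered ring.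

B: And the geometry?

A: The forecaster reasoned that the small ring would force both partial bonds to be long and close to each other in length. It expected the forming bond to be slightly the longer one. The forecaster assumed that making and breaking would be nearly balanced, so it expected a central transition state.

B: What does the saddle point look like?

A: The calculation gives 2.31 Å for C8-O6 and 2.34 Å for C8-N7 at the transition state.

B: How are the bond orders defined?

A: A note on that: charges are IAO charges and bond orders are Wiberg bond orders in the IAO basis, at B3LYP-D3(BJ)/def2-SVP on the data set's geometries. The calculation gives a bond order of 0.30 for C8-O6 at the transition state and a bond order of 0.23 for C8-N7. On how far each has come: C8-O6 stands at 32% of its change in bond order, and C8-N7 stands at 75% of its change in bond order. By that measure breaking runs ahead of making, so the two are less balanced than the forecaster assumed. On the average: the two forming and breaking bonds have made 53% of their change in bond order on average.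

B: Does C8 carry the charge?

A: The calculation gives C8 with a charge of 0.09 e and O6 with a charge of -0.50 e.

B: Now the energies. State the convention.

A: For the energies, what follows is electronic energy at B3LYP-D3/TZVP in the gas phase wherever nothing else is named, with each barrier counted from the reactant as the data set optimised it on its own. The energies are the RGD1 data set's own, at B3LYP-D3/TZVP; the set assigned the saddle point to this reaction with a trained classifier and reports no path followed from it at a DFT level; bond orders and charges are ours, at B3LYP-D3(BJ)/def2-SVP on the data set's geometries. The calculation gives a barrier of 45.6 kcal/mol in electronic energy at B3LYP-D3/TZVP in the gas phase (above the reactant as the data set optimised it on its own).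

B: And the two sides against each other?

A: The calculation gives a reaction energy of -5.4 kcal/mol in electronic energy at B3LYP-D3/TZVP in the gas phase (between the molecules of the two sides, each as the data set optimised it on its own). For the way back it gives a reverse barrier of 50.9 kcal/mol in electronic energy at B3LYP-D3/TZVP in the gas phase (above the product as the data set optimised it on its own).

B: Take the guesses one by one. The height?

A: On the height: the blind forecast of 32.0 kcal/mol for the barrier in electronic energy at B3LYP-D3/TZVP in the gas phase (above the reactant as the data set optimised it on its own) came out 13.6 kcal/mol too low.

B: The new bond?

A: On its length: the blind forecast of 2.10 Å for C8-O6 at the transition state came out 0.21 Å too short.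

B: The bond to nitrogen?

A: On that length: the forecast of 2.05 Å for C8-N7 came out 0.29 Å too short.

B: And the position of the transition state?

A: On the position: the blind forecast that the transition state would be central holds: this is a central transition state.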